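Two bonds to make in `COC(=O)[N-:5]/[N+:6](C)=[N:2]/C.CC[C:9]#[CH:1]>>CC[C:9]1=[CH:1][N:2](C)[N:6](C)[N:5]1C(=O)OC`: N2-C1 and N5-C9. No bond is drawn as broken outright. N2-N6 drops to a single bond, C1-C9 goes from triple to double as drawn, and N6-N5 is drawn single on both sides. Reading round the atoms, C9, C1, N2, N6 and N5 close up into a five-membered ring, and the three-nitrogen chain of `C/N=[N+](\C)[N-]C(=O)OC` ends up inside it whole.

The alkyne partner here is `[CH:1]#[C:9]CC`, with an ethyl group on C9 and hydrogen on C1. The other member swaps in `[CH:1]#[C:9]COC`: methoxymethyl on C9, everything else untouched. The varied group sits right on a reacting atom: C9 is one end of N5-C9. The oxygen of methoxymethyl stands one carbon away from C9. The other alkyne carbon, C1, is the one that takes N2-C1.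

Open points for me: what does the swap do to the barrier? Does it touch only the bond at C9, or N2-C1 at the other end as well? Does the charge on C9 differ between the two?

Energy convention for these notes: unless something else is named, an energy here is an electronic energy at ωB97M-V/def2-TZVP on geometries from B3LYP-D3(BJ)/def2-SVP in the gas phase, and a barrier is counted from the separated molecules. Across the pair, going from the methoxymethyl member to the ethyl member raises the barrier in electronic energy above the separated molecules at ωB97M-V/def2-TZVP//B3LYP-D3(BJ)/def2-SVP in the gas phase by 2.3 kcal/mol, from 9.3 kcal/mol to 11.6 kcal/mol.

Now each member's saddle point, starting at C9, where the group sits. The charges are IAO charges and the bond orders are of Wiberg's kind, in the IAO basis, at B3LYP-D3(BJ)/def2-SVP. On position along the path, the transition state is early in both members. Which charge does the atom with the group carry as N5-C9 forms? The calculation puts a charge of 0.00 e on C9 at the transition state of the ethyl member, beside a charge of -0.02 e on C9 at the transition state of the methoxymethyl member.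

Then N2-C1 at the other end, and the pair of new bonds as a whole: how far have they come, how evenly do they change, and what sits on N2, N5 and C1? The two members are about the same in the mean share of their change in bond order that the two forming bonds have made, the charge on N2, the charge on N5, the charge on C1 and the synchronicity, all at the transition state.

Last stop, the end of the step. The ring is closed in `CC[C:9]1=[CH:1][N:2](C)[N:6](C)[N:5]1C(=O)OC` and `COC[C:9]1=[CH:1][N:2](C)[N:6](C)[N:5]1C(=O)OC`, with the group still on C9 and C1-C9 now drawn double. Between those products and their starting molecules, the reaction energy in electronic energy between the separate, relaxed molecules of the two sides at ωB97M-V/def2-TZVP//B3LYP-D3(BJ)/def2-SVP in the gas phase for the methoxymethyl member, -64.2 kcal/mol, is lower than that for the ethyl member, -62.8 kcal/mol.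

And for the method behind the geometries, the barrier in electronic energy above the separated molecules at B3LYP-D3(BJ)/def2-SVP in the gas phase for the methoxymethyl member, 3.3 kcal/mol, is lower than that for the ethyl member, 5.5 kcal/mol.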